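Let us start with what is on the board. On the left we draw `C[CH:5]([O:4][N:9]=O)[NH2:3]`, on the right `[H]/[N:8]=[N+:10](\[NH-:2])[C:11](=O)O`: the starting structure of the first reaction and the starting structure of the second reaction.

We take the left one atom by atom. C5 is a saturated carbon with four different partners: a methyl group, a hydrogen, the amino nitrogen N3 and the oxygen O4. O4 goes on to N9, and N9 holds a terminal oxygen by a double bond; this end of the molecule is a nitrite ester. The drawing has no formal charge anywhere. N3 and N9 are not bonded to each other at the start; C5 and O4 lie between them. The whole first reaction is `C[CH:5]([O:4][N:9]=O)[NH2:3]>>C[CH:5]=[O:4].O=[N:9][NH2:3]`. What has to happen to get there? N3-N9 forms, C5-N3 breaks, O4-N9 breaks, and C5-O4 rises to a double bond. One bond forms and two break. At the transition state the reacting atoms form a ring of four atoms. The amino group leaves C5, the nitroso group leaves O4, and the two leave joined to each other. At the end we have acetaldehyde, `C[CH:5]=[O:4]`, with a carbonyl group that was not there at the start, and `O=[N:9][NH2:3]`, in which the amino nitrogen sits directly on the nitroso nitrogen.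

Now the right one. N10 is the centre: it bears the formal positive charge, is doubly bonded to N8, which carries one hydrogen, and is singly bonded both to N2 and to C11. N2 carries one hydrogen and the formal negative charge. C11 is the carbon of a carboxylic acid group, with its carbonyl oxygen and its hydroxyl group. The second reaction is `[H]/[N:8]=[N+:10](\[NH-:2])[C:11](=O)O>>[H]/[N:8]=[N:10]\[NH:2][C:11](=O)O`. N2-C11 forms and C11-N10 breaks: the carboxyl group moves from the central nitrogen to its charged neighbour. One bond forms, one breaks. Three of the four labelled atoms, N2, N10 and C11, form a ring at the transition state, and a bond that changes only in its computed order lies outside that ring. In the product `[H]/[N:8]=[N:10]\[NH:2][C:11](=O)O` both formal charges are gone, N10 has two partners where it had three, and N2 is now the nitrogen of a carbamic acid. The chain of three nitrogens, and the double bond drawn between N8 and N10, stand on both sides of the arrow.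

Where are the two alike, read off the drawings? In each, a nitrogen that carries hydrogen picks up a new partner, and the group that moves comes off an atom close by. In each, reacting atoms close a ring at the transition state. Where are they unlike? The new bond of the first reaction joins two nitrogens; the new bond of the second reaction joins a nitrogen and a carbon. The first reaction starts from a structure free of formal charges and makes a carbonyl group; the second reaction starts from a pair of formal charges, ends with none, and carries its carbonyl group through untouched. The first reaction has carbon, nitrogen and oxygen among its reacting atoms, the second reaction only nitrogen and carbon. On the count of molecules and on hydrogen, the first reaction turns one molecule into two, the second reaction one into one; in neither is a hydrogen among the atoms whose bonds form or break.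

Next come the barriers.

All barriers here stand at ωB97M-V/def2-TZVP on geometries from B3LYP-D3(BJ)/def2-SVP in the gas phase; each barrier is counted from the minimum at the reactant end of the path. Temperature 298.15 K; zero-point and thermal terms from the frequencies at B3LYP-D3(BJ)/def2-SVP. From electronic energy to free energy, the first reaction's barrier in kcal/mol reads 41.4, 39.3 (zero-point energy added), 39.1 (enthalpy), 39.6 (free energy, harmonic, 1 atm), 39.6 (free energy, low modes after Grimme, 1 M). From electronic energy to free energy, the second reaction's barrier in kcal/mol reads 39.2, 37.1 (zero-point energy added), 37.0 (enthalpy), 37.6 (free energy, harmonic, 1 atm), 37.2 (free energy, low modes after Grimme, 1 M).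

What does zero-point energy do? In the calculation, zero-point energy shifts the first reaction's barrier by -2.1 kcal/mol and the second's by -2.1 kcal/mol: the two steps are about the same. Next comes the thermal part: from enthalpy to free energy (harmonic, 1 atm) the first reaction's barrier shifts by +0.5 kcal/mol and the second's by +0.6 kcal/mol: the two steps are about the same. And what of the standard state? A move of the standard state from 1 atm to 1 M changes neither free-energy barrier: one species goes in and one saddle point comes out in each reaction. How do the two zero-point steps stand among other computed reactions of their own kinds? The first reaction's zero-point step, -2.1 kcal/mol, lies above the last tenth of the 1,588 computed reactions in which one molecule ends as more: median -4.2 kcal/mol, first and last tenth -6.1 kcal/mol and -2.3 kcal/mol. Among the 5,363 computed reactions in which one molecule stays one the zero-point step has a median of -2.2 kcal/mol and its first and last tenth at -3.9 kcal/mol and -0.9 kcal/mol: the second reaction's, -2.1 kcal/mol, lies between these two tenths. And the gap between our two reactions? Computed, the first reaction's barrier less the second's is +2.2 kcal/mol in electronic energy and +2.4 kcal/mol in free energy (low modes after Grimme, 1 M): the gap moves by less than 1.0 kcal/mol. One thing remains to ask: what do pairs of this kind show for the zero-point step? In 66 of 100 pairs of this kind the zero-point step is the lower for the reaction whose molecule ends as more; in this pair the two steps are about the same.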